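How high is the barrier for this ring to lose carbon dioxide, and how much does that number depend on the level of theory?

Begin with the drawing, `O=[C:6]1[CH2:2][C:7](c2ccccc2)=[C:9](C(F)(F)F)[CH2:1][O:8]1>>O=[C:6]=[O:8].FC(F)(F)[C:9]([C:7](c1ccccc1)=[CH2:2])=[CH2:1]`. On the left stands a six-membered ring. C6 is the carbonyl carbon, and it is bonded to the ring oxygen O8 and to the methylene carbon C2. The second methylene carbon, C1, lies between O8 and C9. The ring double bond joins C7 and C9: C7 carries the phenyl group and is bonded to C2, while C9 carries the trifluoromethyl group and is bonded to C1. So each breaking bond starts at a methylene carbon, and each of those carbons stands beside one substituted alkene carbon.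

Two bonds break, C2-C6 and C1-O8. In the drawing, C2-C7 rises to a double bond, and so does C9-C1. O8-C6 rises to a double bond as well, and C7-C9 drops to a single bond. On the right stand carbon dioxide and the diene `[CH2:2]=[C:7]([C:9](=[CH2:1])C(F)(F)F)c1ccccc1`, with C1 and C2 as its methylene ends. The step drawn here, read from left to right, is a retro-hetero-Diels-Alder loss of carbon dioxide from a 3,6-dihydro-2-pyranone to a diene.

The saddle point and the minima on both sides were optimised at B3LYP-D3(BJ)/def2-SVP, and each other level here is a single point on those geometries. How high is the barrier on these geometries, and how far does the number differ from level to level? What is the energy of the two sides at each level?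

For the answers, what follows is electronic energy at B3LYP-D3(BJ)/def2-SVP in the gas phase wherever nothing else is named, with each barrier counted from the reactant at its lowest located minimum. The calculation arrives at a barrier in electronic energy above the reactant at its lowest located minimum at B3LYP-D3(BJ)/def2-SVP in the gas phase that comes to 38.0 kcal/mol. For the two sides, it gives a reaction energy in electronic energy between the separate, relaxed molecules of the two sides at B3LYP-D3(BJ)/def2-SVP in the gas phase that comes to 3.2 kcal/mol.

Now take one functional at a time, and begin by keeping the one in the geometry's level while the basis set changes. That level is B3LYP-D3(BJ)/def2-TZVP, which yields a barrier in electronic energy above the reactant at its lowest located minimum at B3LYP-D3(BJ)/def2-TZVP//B3LYP-D3(BJ)/def2-SVP in the gas phase that comes to 35.4 kcal/mol. Computed this way, set against B3LYP-D3(BJ)/def2-SVP, B3LYP-D3(BJ)/def2-TZVP//B3LYP-D3(BJ)/def2-SVP lowers the barrier, counted from the reactant at its lowest located minimum, by 2.6 kcal/mol, both in electronic energy in the gas phase. The two sides stand at a reaction energy in electronic energy between the separate, relaxed molecules of the two sides at B3LYP-D3(BJ)/def2-TZVP//B3LYP-D3(BJ)/def2-SVP in the gas phase that comes to -3.8 kcal/mol.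

Next, keep that basis set and change the functional. Here ωB97X-D/def2-TZVP yields a barrier in electronic energy above the reactant at its lowest located minimum at ωB97X-D/def2-TZVP//B3LYP-D3(BJ)/def2-SVP in the gas phase that comes to 43.3 kcal/mol. In the calculation, set against B3LYP-D3(BJ)/def2-SVP, ωB97X-D/def2-TZVP//B3LYP-D3(BJ)/def2-SVP raises the barrier, counted from the reactant at its lowest located minimum, by 5.3 kcal/mol, both in electronic energy in the gas phase. For the two sides, this level has a reaction energy in electronic energy between the separate, relaxed molecules of the two sides at ωB97X-D/def2-TZVP//B3LYP-D3(BJ)/def2-SVP in the gas phase that comes to 0.0 kcal/mol.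

The remaining level differs from the geometry's own in both functional and basis set. With M06-2X/6-311+G(d,p) the calculation reaches a barrier in electronic energy above the reactant at its lowest located minimum at M06-2X/6-311+G(d,p)//B3LYP-D3(BJ)/def2-SVP in the gas phase that comes to 44.4 kcal/mol. On this count, set against B3LYP-D3(BJ)/def2-SVP, M06-2X/6-311+G(d,p)//B3LYP-D3(BJ)/def2-SVP raises the barrier, counted from the reactant at its lowest located minimum, by 6.5 kcal/mol, both in electronic energy in the gas phase. The two sides come out with a reaction energy in electronic energy between the separate, relaxed molecules of the two sides at M06-2X/6-311+G(d,p)//B3LYP-D3(BJ)/def2-SVP in the gas phase that comes to 1.1 kcal/mol.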